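Student: How far apart do the two barriers of this step stand, and what margin do I keep on a further step of its kind?

Tutor: Two bonds have to be made in `CC(=O)[CH:7]=[N+:3]=[N-:8].C[C:2](C)=[S:4]>>CC(=O)[C@@H:7]1[N:3]=[N:8][C:2](C)(C)[S:4]1`: C7-S4 and N8-C2. As drawn, from left to right, this step is a 1,3-dipolar cycloaddition of a diazo compound to a thiocarbonyl group. No drawn bond has to be broken outright: C7-N3 drops to a single bond and S4-C2 drops to a single bond, and each pair of atoms stays joined. The diazo compound, `CC(=O)[CH:7]=[N+:3]=[N-:8]`, has C7 bearing one hydrogen and an acetyl group and double-bonded to N3; N3 carries the formal positive charge and is double-bonded to the terminal N8, which carries the formal negative charge. The other molecule, `C[C:2](C)=[S:4]`, has C2 bearing two methyl groups and double-bonded to S4, with neither atom charged. The two new bonds tie both ends of the three-atom unit C7, N3, N8 to the two atoms of S4-C2. What is new in `CC(=O)[C@@H:7]1[N:3]=[N:8][C:2](C)(C)[S:4]1` is an uncharged five-membered ring holding C7, N3, N8, C2 and S4. C7 now bears the hydrogen, the acetyl group, N3 and S4, and is a stereocentre as drawn; C2 bears its two methyl groups, N8 and S4.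

The two barriers are taken from the separated molecules; one level serves throughout, B3LYP-D3(BJ)/def2-SVP, for geometries and harmonic frequencies too; free energies are for ideal gases at 1 atm each, 298.15 K; in this class two molecules meet at the saddle point. The Gibbs free energy of activation is the electronic barrier plus the changes in zero-point energy and thermal enthalpy, plus the entropy term, which is minus the temperature times the change in entropy. In free energy the barrier of this step reads 20.5 kcal/mol, in electronic energy 6.0 kcal/mol: they differ by the correction, +14.5 kcal/mol. Two molecules become one unit at the saddle point, so free motion turns into vibration: the entropy term alone comes to +13.8 kcal/mol. Counted over 44 of the class's steps, the correction has a median of +14.4 kcal/mol; the middle four fifths reach from +13.7 kcal/mol to +14.9 kcal/mol; the step told here lies inside that range. To estimate a further step of this class, add 14.4 kcal/mol to its electronic barrier and expect to be within 0.7 kcal/mol, as for at least four in five counted steps. Checked on this step itself: 20.4 kcal/mol from the rule, 20.5 kcal/mol from the calculation, a distance of 0.1 kcal/mol, inside the margin.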